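Student: Can you walk me through what happens along this step, `CC(C)(C)[C:5]([C-:3](C#N)[N+:7](C)=[CH2:9])=[O:1]>>CC(C)(C)[C:5]1=[C:3](C#N)[N:7](C)[CH2:9][O:1]1`?

Tutor: Gladly, and we begin with the bonds. One bond has to be made, C9-O1. No two atoms that are joined on the left come apart on the right. Other bonds change their drawn order as well. N7-C9 drops to a single bond. C5-O1 drops to a single bond. C3-C5 rises to a double bond.

Now let us read the left-hand structure slowly, atom by atom. N7 carries a methyl group and a formal positive charge, and it is double-bonded to C9, a methylene end. C3 carries the cyano group and a formal negative charge, and it is bonded to both N7 and C5. C5 bears the tert-butyl group and is double-bonded to O1. So the atoms O1, C5, C3, N7 and C9 form an open chain, with O1 and C9 at its two ends.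

Then the right-hand structure. The drawn product holds a ring of five atoms, and both formal charges are gone. O1 is bonded to C5 and C9 there. N7 is bonded to C3 and C9, and it keeps its methyl group. C3 keeps its cyano group, and C5 keeps its tert-butyl group.

As drawn, from left to right, this step is a ring closure of an acyl azomethine ylide to a 4-oxazoline.

Before we walk the path, a word on the numbers. What follows is electronic energy at B3LYP-D3(BJ)/def2-SVP in the gas phase wherever nothing else is named, with each barrier counted from the minimum at the reactant end of the path. The bond orders are of Wiberg's kind, in the IAO basis and the charges are IAO charges.

The path runs in two stages through a single transition state, with no minimum between them. The two atoms to watch are C9 and O1. At 4% of the stretch of the path in which the bonds change the electronic energy at B3LYP-D3(BJ)/def2-SVP in the gas phase is 6.0 kcal/mol above the minimum at the reactant end of the path, with C9-O1 at 2.41 Å (bond order 0.15).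

Where does the transition state lie? The transition state comes at 49% of the stretch of the path in which the bonds change. Judged by how far the bond changes have come, the transition state is early.

How high is that transition state? The calculation finds a barrier in electronic energy above the minimum at the reactant end of the path at B3LYP-D3(BJ)/def2-SVP in the gas phase that comes to 8.3 kcal/mol. Beside it stands a barrier in electronic energy above the minimum at the reactant end of the path at ωB97M-V/def2-TZVP//B3LYP-D3(BJ)/def2-SVP in the gas phase that comes to 6.4 kcal/mol.

How far apart do C9 and O1 stand at the transition state? At 49% of the stretch of the path in which the bonds change the electronic energy at B3LYP-D3(BJ)/def2-SVP in the gas phase is 8.3 kcal/mol above the minimum at the reactant end of the path, with C9-O1 at 2.03 Å (bond order 0.37).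

At 49% of that stretch the path is not yet at its end: the energy there lies 12.0 kcal/mol above the minimum at the product end of the path. The step has a reaction energy of -3.7 kcal/mol in electronic energy between the minima at the two ends of the path at B3LYP-D3(BJ)/def2-SVP in the gas phase.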